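The forecaster could see the structures, the bonds that change, the level and the medium; it could see no number of the calculation. The step as drawn is `C[C:3](CO)=[CH2:9].Clc1ccc([C:4](=[O:7])[O:8][OH:10])cc1>>C[C@:3]1(CO)[CH2:9][O:10]1.Clc1ccc([C:4]([OH:7])=[O:8])cc1`. As drawn, from left to right, this step is an epoxidation of an alkene by a peracid (the Prilezhaev reaction). Partner A is `[CH2:9]=[C:3](C)CO`, which bears C3 and C9, and partner B is `[O:7]=[C:4]([O:8][OH:10])c1ccc(Cl)cc1`, which bears H10, C4, O7, O8 and O10.

In partner A, C3 carries a methyl group and a hydroxymethyl group and is doubly bonded to the methylene end C9. In partner B, O10 is the outer oxygen of the peroxide chain: it is bonded to O8 and to H10. O8 is bonded to C4, which also carries the carbonyl oxygen O7 and the chlorinated aryl ring. Reading across the arrow, C9-O10 and C3-O10 form, so O10 ends up bridging C3 and C9, and C9-C3 drops to a single bond. O10-O8 and O10-H10 break, and H10-O7 forms, which leaves the former H10 on O7. At C4, C4-O7 drops to a single bond and O8-C4 rises to a double bond.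

The forecaster reasoned that the two carbon substituents on C3 would make the double bond more nucleophilic and lower the barrier. It reasoned that the hydroxyl group could bind to the peracid in the complex and in the transition state and would stabilise both. The chlorine on the aryl ring was expected to make the peracid slightly more electrophilic and trim the barrier a little. The forecaster judged that these effects would leave the barrier close to that of an ordinary disubstituted alkene. The forecaster pictured O10-O8 as stretched and C9-O10 as long at the transition state. The forecaster reasoned that limited bond progress would make the transition state early.

The setting, unless another is named: free energy (low modes after Grimme, 1 atm), ωB97M-V/def2-TZVP//B3LYP-D3(BJ)/def2-SVP, the gas phase, with a barrier measured from the complex of the two partners. The calculation locates a saddle point with a single imaginary frequency of 406i cm-1, and the path runs in one stage. How high is the climb from the complex? In the calculation, on the geometries optimised at B3LYP-D3(BJ)/def2-SVP, the saddle point's and those of the minima on both sides, the barrier in free energy (low modes after Grimme, 1 atm) above the complex of the two partners in the gas phase comes to 15.0 kcal/mol at B3LYP-D3(BJ)/def2-SVP, 14.9 kcal/mol at B3LYP-D3(BJ)/def2-TZVP, 26.2 kcal/mol at M06-2X/6-31G(d), 18.4 kcal/mol at PBE0-D3(BJ)/def2-TZVP and 23.9 kcal/mol at ωB97M-V/def2-TZVP. The blind forecast of 16.0 kcal/mol for the barrier in free energy (low modes after Grimme, 1 atm) above the complex of the two partners at ωB97M-V/def2-TZVP//B3LYP-D3(BJ)/def2-SVP in the gas phase came out 7.9 kcal/mol too low. Between the two ends of the path the computed balance is a reaction energy of -53.5 kcal/mol in free energy (low modes after Grimme, 1 atm) between the minima at the two ends of the path at ωB97M-V/def2-TZVP//B3LYP-D3(BJ)/def2-SVP in the gas phase.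

Next come the lengths of the bonds around O10. The optimised structures show C9-O10 at 1.44 Å at the product end of the path and C9-O10 at 2.15 Å at the transition state. The forecast of 2.25 Å for C9-O10 came out 0.10 Å too long, which counts as a hit. On the side of C3, C9-O10 at the transition state, 2.15 Å, and C3-O10, 2.16 Å, are about the same. The peroxide link starts from O10-O8 at 1.42 Å at the reactant end of the path and reaches O10-O8 at 1.80 Å at the transition state. The forecast of 1.85 Å for O10-O8 came out 0.05 Å too long, which counts as a hit. On the way of H10 across the peracid, H10-O7 at the transition state, 1.77 Å, is longer than O10-H10, 0.99 Å.

By bond order is meant the Wiberg bond order in the IAO basis, by charge the IAO charge, at B3LYP-D3(BJ)/def2-SVP. Between the two molecules, partner A has given up 0.30 e of charge at the transition state, and partner B has taken up 0.30 e of charge at the transition state. Within partner B, O8 goes from a charge of -0.15 e on O8 at the reactant end of the path to a charge of -0.32 e on O8 at the transition state. On the orbital side, the gap from the HOMO of partner A to the LUMO of partner B at B3LYP-D3(BJ)/def2-SVP, 4.8 eV, is smaller than the gap from the HOMO of partner B to the LUMO of partner A at B3LYP-D3(BJ)/def2-SVP, 7.7 eV. For the shapes at the saddle point, the electronic distortion energy of partner A at B3LYP-D3(BJ)/def2-SVP in the gas phase, 2.1 kcal/mol, is smaller than that of partner B, 24.3 kcal/mol. Between the distorted partners the calculation finds an electronic interaction energy of -23.2 kcal/mol between the two distorted partners at the transition state at B3LYP-D3(BJ)/def2-SVP in the gas phase.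

How far has each bond come? O10-O8 stands at 44% of its change in bond order at the transition state, C9-O10 stands at 31% of its change in bond order, and C3-O10 stands at 24% of its change in bond order. For the two bonds to hydrogen, H10-O7 stands at 7% of its change in bond order, and O10-H10 stands at 1% of its change in bond order. Along the path O10-H10 and H10-O7 change together. The several forming and breaking bonds have made 21% of their change in bond order on average at the transition state. The blind forecast that the transition state would be early holds: the saddle point is early.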